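`N#Cc1cccc([C:7]#[N+:1][O-:3])c1.C[C:4]#[C:5]C(F)(F)F`

Both reactions start from the same molecule, `N#Cc1cccc([C:7]#[N+:1][O-:3])c1`. Its chain of C7, N1 and O3 ends in an oxygen with a negative formal charge, N1 bears the positive one, and C7 carries the aryl ring with its cyano group. The partner is an alkyne with a methyl group on C4. The group on C5 is what varies: trifluoromethyl in `CC#CC(F)(F)F`, bromine in `CC#CBr`. The two reactions as drawn are `N#Cc1cccc([C:7]#[N+:1][O-:3])c1.C[C:4]#[C:5]C(F)(F)F>>C[c:4]1[c:7](-c2cccc(C#N)c2)[n:1][o:3][c:5]1C(F)(F)F` and `N#Cc1cccc([C:7]#[N+:1][O-:3])c1.C[C:4]#[C:5]Br>>C[c:4]1[c:7](-c2cccc(C#N)c2)[n:1][o:3][c:5]1Br`.

What do the drawings settle? Two bonds form, C7-C4 and O3-C5, and a ring of five atoms closes. The varied group therefore stands directly on an atom that receives a new bond, and the methyl group stands on the other alkyne carbon.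

What should one group do that the other does not? From the structures one would expect the whole difference to lie in what the group on C5 does to the triple bond. The forecaster mistook the carbon end of the dipole for the nucleophilic terminus, which in a nitrile oxide is the oxygen, and so reasoned that an electron-poor alkyne would suit that carbon. It thought that the trifluoromethyl group would withdraw strongly and give nothing back, which would make C4 the more electrophilic carbon. Bromine was thought to withdraw as well, but the forecaster argued that its lone pairs would give density back. The forecaster expected the trifluoromethyl member to have the lower barrier and put a figure on the gap.

Here the level is ωB97M-V/def2-TZVP//B3LYP-D3(BJ)/def2-SVP in the gas phase, energies are told in electronic energy and a barrier is measured from the separated molecules, save where something else is named. Now the two barriers. The blind forecast that the trifluoromethyl member would have the lower barrier holds: the barrier in electronic energy above the separated molecules at ωB97M-V/def2-TZVP//B3LYP-D3(BJ)/def2-SVP in the gas phase for the trifluoromethyl member, 15.7 kcal/mol, is lower than that for the bromo member, 17.8 kcal/mol. The blind forecast of 2.0 kcal/mol for the gap by which the trifluoromethyl member would lie below the other, both barriers taken in electronic energy above the separated molecules at ωB97M-V/def2-TZVP//B3LYP-D3(BJ)/def2-SVP in the gas phase, came out 0.1 kcal/mol too small, which counts as a hit. Set side by side, the barrier in electronic energy above the separated molecules at ωB97M-V/def2-TZVP//B3LYP-D3(BJ)/def2-SVP in the gas phase of the trifluoromethyl member lies 2.1 kcal/mol below that of the bromo member. Beside these stands a second pair of barriers: the barrier in electronic energy above the separated molecules at B3LYP-D3(BJ)/def2-SVP in the gas phase for the bromo member, 14.4 kcal/mol, is higher than that for the trifluoromethyl member, 12.5 kcal/mol.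

What do the two transition states look like? The bond orders are of Wiberg's kind, in the IAO basis and the charges are IAO charges, at B3LYP-D3(BJ)/def2-SVP. The varied group stands on C5. The bond to ask about next is O3-C5. O3-C5 at the transition state of the bromo member, 2.31 Å, is longer than that bond at the transition state of the trifluoromethyl member, 2.23 Å.

And the other new bond, C7-C4, at the methyl-bearing carbon? The two members are about the same in the C7-C4 distance, the charge on C7 and the charge on O3, all at the transition state.

How evenly do the two bonds change? C7-C4 and O3-C5 are about equally far along at the transition state of the trifluoromethyl member, and at the transition state of the bromo member, C7-C4 and O3-C5 are about equally far along. As for the place on the path, the transition state is early in both members.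

Where does each step end? Each closes its ring, and in the calculation the reaction energy in electronic energy between the separate, relaxed molecules of the two sides at ωB97M-V/def2-TZVP//B3LYP-D3(BJ)/def2-SVP in the gas phase for the trifluoromethyl member, -82.2 kcal/mol, is higher than that for the bromo member, -86.3 kcal/mol.

Which charges sit on the two alkyne carbons at the saddle point? C5 carries the varied group. The charge on C5 at the transition state of the bromo member, -0.17 e, is more negative than that at the transition state of the trifluoromethyl member, -0.09 e. At the methyl-bearing carbon, the charge on C4 at the transition state of the bromo member, -0.07 e, is more negative than that at the transition state of the trifluoromethyl member, -0.02 e.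

Does the barrier go along with the charge on C4 in this pair?

In this pair the lower barrier in electronic energy above the separated molecules at ωB97M-V/def2-TZVP//B3LYP-D3(BJ)/def2-SVP in the gas phase goes with the less negative charge on C4 at the transition state.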